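`Br[C:5]([CH:2]=[CH2:4])=[CH2:6].N#CCOC(=O)[CH:7]=[CH2:3]`

A ring of six atoms, C4, C2, C5, C6, C7 and C3, is where the bonds change in `Br[C:5]([CH:2]=[CH2:4])=[CH2:6].N#CCOC(=O)[CH:7]=[CH2:3]>>N#CCOC(=O)[C@H:7]1[CH2:6][C:5](Br)=[CH:2][CH2:4][CH2:3]1`. The diene is a four-carbon open chain: C4 and C6 are its two methylene ends, C2 bears one hydrogen, and C5 bears a bromine atom. The alkene is the cyanomethyl ester of acrylic acid: C3 is the methylene end of its double bond, and C7, the other end, bears one hydrogen and the ester group, whose carbonyl carbon is bonded directly to C7. Beyond the ester oxygen stands a methylene carrying the cyano group. Two new bonds form between the molecules: C4-C3 closes at one end of the ring and C6-C7 at the other. C2-C5, drawn as a single bond between the inner carbons of the diene, rises to a double bond. C4-C2 and C5-C6 each drop to a single bond, and C3-C7 drops to a single bond as well. The transition state is exo, with the ester's carbonyl group s-cis to the C3-C7 double bond. The product's new ring holds six carbons, with the bromine on C5, the ester group on C7 and C6 as the methylene between those two.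

This reaction's class has a card (the numbers of one class's reactions, counted together), which rests on 50 reactions of our own computing; each is, as drawn, a Diels-Alder reaction; without exception they pair itaconic anhydride or a monosubstituted alkene with a 1-substituted or 2-substituted open-chain diene, or a 1,1-disubstituted alkene with a 2-substituted one; where a reaction has more than one path, the card counts the one that puts the dienophile's carbonyl group on its double bond exo (away from the diene's inner carbons) and places the carbon that bears it 1,3 to the diene's substituted carbon on the new ring. Measured from the separated molecules, every barrier here is an electronic energy at ωB97M-V/def2-TZVP//B3LYP-D3(BJ)/def2-SVP in the gas phase. On the card the middle eight tenths of the barriers run from 15.3 kcal/mol to 22.0 kcal/mol, around a median of 16.7 kcal/mol. The card's test on itself: each member is left out in turn and given the median of the others; the mean absolute error is 2.0 kcal/mol, and 72% of the estimates lie within two kcal/mol. Estimated from the other members alone, this reaction's barrier is 16.7 kcal/mol. The barrier that the calculation finds for this reaction is 15.7 kcal/mol. The range of eight in ten of the card's barriers has this one inside it. The estimate stands 1.0 kcal/mol too high, which is smaller than the 2.0 kcal/mol that the card errs by on the mean. The two forming bonds go by length on the card: the shorter of each reaction with the shorter ones, the longer with the longer; at the saddle point, in eight of ten of the card's reactions the shorter forming bond (C4-C3 here) measures between 2.05 Å and 2.13 Å; the card's estimate is 2.10 Å, the calculated length 2.11 Å; in eight of ten of the card's reactions the longer forming bond (C6-C7 here) measures between 2.39 Å and 2.50 Å; the card's estimate is 2.46 Å, the calculated length 2.45 Å.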